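What does the transition state of `CC[C:2](/[CH:6]=[CH:1]/CCC[CH:9]=[CH2:8])=[CH2:4]>>CC[C:2]1=[CH:6][C@@H:1]2CCC[C@@H:9]2[CH2:8][CH2:4]1` look like, and how high is its barrier?

The forecaster pictured a diene tied to a plain terminal alkene by a short chain. Let us read that off the drawing before going on. The diene is the run C4, C2, C6, C1, with an ethyl group on C2. The alkene is C9 and C8, and three methylene groups link C9 to C1. The step drawn here, read from left to right, is an intramolecular Diels-Alder reaction. Two bonds form, C1-C9 and C4-C8. C6-C2 rises to a double bond, while C1-C6, C2-C4 and C9-C8 each drop to a single bond. The product carries a five-membered ring fused to a six-membered ring.

Now follow the reasoning made from the structures alone. The forecaster reasoned that neither partner was polarized. It expected no strong donor-acceptor match to ease the barrier. It reasoned that the tether should pay back part of the cost of bringing the two ends together. The forecaster argued that the short bridge would also add cost, since it would have to close a five-membered ring in the same event. The forecaster expected the two new bonds to be unequal. It reasoned that C1-C9 would close the small ring and would be held close by the tether, so that it should be the shorter partial bond. C4-C8 would join the free diene terminus to the free alkene carbon, and it should stay longer. The ethyl group on C2 should have almost no say in this. Both bonds should still be partial at the saddle point, and the forecaster concluded that the transition state would sit at a central position along the path.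

With those expectations set down, we can turn to the calculation, one item at a time. First the conventions for the energies: here the level is ωB97X-D/def2-TZVP//B3LYP-D3(BJ)/def2-SVP in the gas phase, energies are told in electronic energy and a barrier is measured from the minimum at the reactant end of the path, save where something else is named. The path has a single stage. At the saddle point the ring fusion is cis. Overall the step carries a reaction energy of -41.3 kcal/mol in electronic energy between the minima at the two ends of the path at ωB97X-D/def2-TZVP//B3LYP-D3(BJ)/def2-SVP in the gas phase.

So how high is the climb on the way to the product? With the saddle point and the minima on both sides kept as optimised at B3LYP-D3(BJ)/def2-SVP, the barrier in electronic energy above the minimum at the reactant end of the path in the gas phase comes to 19.1 kcal/mol at B3LYP-D3(BJ)/def2-SVP, 21.6 kcal/mol at B3LYP-D3(BJ)/def2-TZVP, 16.8 kcal/mol at PBE0-D3(BJ)/def2-SVP, 24.7 kcal/mol at ωB97M-V/def2-TZVP and 25.6 kcal/mol at ωB97X-D/def2-TZVP. The blind forecast of 29.0 kcal/mol for the barrier in electronic energy above the minimum at the reactant end of the path at ωB97X-D/def2-TZVP//B3LYP-D3(BJ)/def2-SVP in the gas phase lies 3.4 kcal/mol over the calculated value.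

Next, the geometry of the saddle point, starting with the bond that closes the small ring. The optimised structure has C1-C9 at 2.33 Å at the transition state. The forecast of 2.12 Å for C1-C9 is 0.21 Å shorter than the calculated value.

The other new bond joins the ends of the diene and the alkene away from the tether. Its computed distance is C4-C8 at 2.18 Å. The forecast of 2.32 Å for C4-C8 is 0.14 Å longer than the calculated value and counts as a hit. But the guess that C1-C9 would be the shorter partial bond does not hold: C4-C8 is the shorter of the two. For comparison, the finished product has C1-C9 at 1.55 Å at the product end of the path and C4-C8 at 1.53 Å.

That leaves your question about the look of the transition state, and for it we need to ask how far each bond has come. The charges are IAO charges and the bond orders are of Wiberg's kind, in the IAO basis, at B3LYP-D3(BJ)/def2-SVP. The new bonds show a bond order of 0.31 for C1-C9 at the transition state and a bond order of 0.41 for C4-C8. Along the diene the calculation has a bond order of 1.35 for C6-C2, a bond order of 1.51 for C1-C6 and a bond order of 1.46 for C2-C4. The alkene unit has a bond order of 1.52 for C9-C8. C1-C9 stands at 32% of its change in bond order, and C4-C8 stands at 40% of its change in bond order. On average the two forming bonds stand at 36% of their change in bond order. The blind forecast that the transition state would be central does not hold: this is an early transition state.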